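`C[C:6](C)=[N+:5]=[N-:8].FC(F)[C:3]#[CH:9]`

Two methyl groups sit on C6 of the diazo compound `C[C:6](C)=[N+:5]=[N-:8]`, and N8 at its other end bears no substituent. In `FC(F)[C:3]#[CH:9]` the difluoromethyl group sits on C3, and C9 carries a hydrogen. What can the drawing settle before any calculation is consulted? The diazo compound offers C6 and N8 as its two ends, the alkyne offers C3 and C9, and these four atoms can pair up in two ways.

The path called substituted carbon at carbon is drawn as `C[C:6](C)=[N+:5]=[N-:8].FC(F)[C:3]#[CH:9]>>C[C:6]1(C)[N:5]=[N:8][CH:9]=[C:3]1C(F)F`: C6-C3 forms and N8-C9 forms, giving `CC1(C)N=NC=C1C(F)F`. The path called substituted carbon at nitrogen is drawn as `C[C:6](C)=[N+:5]=[N-:8].FC(F)[C:3]#[CH:9]>>C[C:6]1(C)[N:5]=[N:8][C:3](C(F)F)=[CH:9]1`: C6-C9 forms and N8-C3 forms, giving `C[C:6]1(C)[CH:9]=[C:3](C(F)F)[N:8]=[N:5]1`. Each product holds a ring of five atoms, and on each path C6-N5 drops to a single bond and C3-C9 drops to a double bond. The two paths share their starting molecules and differ in which end meets which, so the drawing leaves the choice open.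

What should one expect from the structures alone? The forecaster reasoned that C6 would be the nucleophilic end of the diazo compound and that N8 would be the electrophilic end. It reasoned that the two methyl groups would make that carbon end even more nucleophilic. The forecaster assumed that the difluoromethyl group would polarize the alkyne and give C9 the larger coefficient in the lowest unoccupied orbital. It reasoned that the main orbital interaction would join C6 to C9 and N8 to C3. The forecaster argued that the other path would bring the dimethyl-bearing C6 onto the carbon with the difluoromethyl group, and that this would push the same way. The forecaster expected that the substituted carbon at nitrogen path would have the lower barrier.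

The level is ωB97M-V/def2-TZVP//B3LYP-D3(BJ)/def2-SVP in the gas phase, the energies are given in electronic energy and a barrier is counted from the separated molecules, unless something else is named. The blind forecast that the substituted carbon at nitrogen path would have the lower barrier does not hold: the barrier in electronic energy above the separated molecules at ωB97M-V/def2-TZVP//B3LYP-D3(BJ)/def2-SVP in the gas phase on the substituted carbon at carbon path, 7.6 kcal/mol, and that on the substituted carbon at nitrogen path, 8.0 kcal/mol, are about the same.

How wide is the gap between them? The barrier in electronic energy above the separated molecules at ωB97M-V/def2-TZVP//B3LYP-D3(BJ)/def2-SVP in the gas phase of the substituted carbon at nitrogen path and that of the substituted carbon at carbon path lie 0.4 kcal/mol apart, which counts as about the same. Can one path be named from these two figures? The substituted carbon at carbon path and the substituted carbon at nitrogen path lie too close to name a winner.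

A sceptic then wants to see the saddle points themselves. Charges are IAO charges and bond orders are Wiberg bond orders in the IAO basis, at B3LYP-D3(BJ)/def2-SVP. How far has each path come when it reaches the top? The transition state is early in both paths. The path that joins C6 to C3 reaches its saddle point with lengths of 2.34 Å for C6-C3 and 2.30 Å for N8-C9 at the transition state of the substituted carbon at carbon path. Does one of these two forming bonds stand out there? At the transition state of the substituted carbon at carbon path, C6-C3 and N8-C9 are about equally far along. The path that joins C6 to C9 reaches its saddle point with lengths of 2.24 Å for C6-C9 and 2.41 Å for N8-C3 at the transition state of the substituted carbon at nitrogen path.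

What do the charges add, starting with the two ends of the diazo compound? The two paths are about the same in the charge on C6 and the charge on N8, all at the transition state. That leaves the two alkyne carbons to inspect. The path that joins C6 to C3 has C3 with a charge of -0.13 e at the transition state of the substituted carbon at carbon path, next to C9 with a charge of -0.20 e. The path that joins C6 to C9 has C3 with a charge of -0.11 e at the transition state of the substituted carbon at nitrogen path, next to C9 with a charge of -0.21 e.

And what of the two products, seen from the same starting molecules? The reaction energy in electronic energy between the separate, relaxed molecules of the two sides at ωB97M-V/def2-TZVP//B3LYP-D3(BJ)/def2-SVP in the gas phase on the substituted carbon at carbon path, -64.0 kcal/mol, and that on the substituted carbon at nitrogen path, -63.8 kcal/mol, are about the same.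

One check remains: what do the barriers come to with the method that supplied the geometries? The barrier in electronic energy above the separated molecules at B3LYP-D3(BJ)/def2-SVP in the gas phase on the substituted carbon at carbon path, 3.1 kcal/mol, is lower than that on the substituted carbon at nitrogen path, 5.4 kcal/mol.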